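`C[C@H:8]1[CH:6]=[C:4](C2CCC2)[CH2:9][S:3]1(=O)=O>>C/[CH:8]=[CH:6]/[C:4](C1CCC1)=[CH2:9].O=[S:3]=O`

`CC(C)(C)[C:4]1=[CH:6][C@H:8](C)[S:3](=O)(=O)[CH2:9]1>>CC(C)(C)[C:4](/[CH:6]=[CH:8]/C)=[CH2:9].O=[S:3]=O`

The two reactions shown share their class: either one, taken from left to right as drawn, is a cheletropic loss of sulfur dioxide from a 3-sulfolene to a diene.

Same in both members: the left-hand side is one molecule, a five-membered ring of four carbons and one sulfur, with two oxygens on the sulfur and a methyl group on a ring carbon beside it. The right-hand side is two molecules, an open-chain diene and sulfur dioxide. Labels run the same in both. S3 stands in the ring between C8, the carbon with the methyl group, and C9, a methylene. C8-S3 breaks and C9-S3 breaks: the ring is gone, and S3 stands apart with its two oxygens. C8-C6 rises to a double bond, C4-C9 rises to a double bond, and C6-C4 drops to a single bond.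

One group differs, and it is on C4: a cyclobutyl group in the cyclobutyl member, a tert-butyl group in the tert-butyl member. C4 is itself one of the atoms whose bonds change. On the left-hand side the group sits on the ring carbon double-bonded to C6 and singly bonded to C9. On the right-hand side it sits on the diene carbon between C6 and C9.

A difference of 1.0 kcal/mol or less is too close to call; above that, the lower reaction energy is the more negative or less positive one; one definition serves both members: right-hand side less left-hand side, taken between the separate, relaxed molecules of the two sides; in the solvent model no structure is relaxed again: reactants and products stand as optimised in the gas phase; what is compared throughout is the electronic reaction energy at B3LYP-D3(BJ)/def2-SVP.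

The reaction energies in the gas phase are 10.0 kcal/mol (the cyclobutyl member) and 13.5 kcal/mol (the tert-butyl member); the difference comes to 3.5 kcal/mol, and the lower value belongs to the cyclobutyl member.

Taken in a conductor-like polarizable continuum model of acetonitrile, the reaction energy is 13.3 kcal/mol in the cyclobutyl member's case and 17.2 kcal/mol in the tert-butyl member's: a difference of 3.9 kcal/mol, and the cyclobutyl member lies lower.

Run the tert-butyl member's reaction forwards and the cyclobutyl member's backwards, on paper: the energy of that exchange is the tert-butyl member's reaction energy less the cyclobutyl member's.

The cyclobutyl member's reaction energy shifts by +3.3 kcal/mol between the gas phase and the conductor-like model of acetonitrile; the tert-butyl member's shifts by +3.7 kcal/mol; the difference reads +3.5 kcal/mol in the gas phase and +3.9 kcal/mol in the conductor-like model of acetonitrile and so changes by 0.4 kcal/mol.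

Within the class (365 counted pairs from 285 reactions), the median shift of a reaction energy is 3.2 kcal/mol in size, the median change of a difference 0.5 kcal/mol; eight in ten differences change by 0.9 kcal/mol or less; 269 pairs can be ranked in the gas phase, and in the conductor-like model of acetonitrile the ranking is unchanged in 258, reversed in none and lost, as too close, in 11; that count includes this pair.

If a further pair from the class is to be judged, carry the difference in the gas phase over unchanged; eight times out of ten the difference in the conductor-like model of acetonitrile lies within 0.9 kcal/mol of that; of the 269 ranked pairs the ranking survives in 258; for a single reaction energy the median shift is 3.2 kcal/mol, two times the difference's 0.5 kcal/mol or more; what is measured is the change of medium, not the error of the continuum model.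

Held against that rule, this pair's difference changes by 0.4 kcal/mol, within the rule's 0.9 kcal/mol; and the cyclobutyl member keeps the lower reaction energy from the gas phase to the conductor-like model of acetonitrile.

How often such an estimate holds was counted on some computed cases of the class; for further cases it may hold less often.

B3LYP-D3(BJ)/def2-SVP puts the gas-phase reaction energies too low: on the same geometries ωB97M-V/def2-TZVP gives +18.8 kcal/mol for the cyclobutyl member and +21.6 kcal/mol for the tert-butyl member.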